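I have this step, `CC1C[CH:5](C)[C:6]1=O.O=[C:3]=[O:9]>>CC1C[CH:5](C)[C:3](=O)[O:9][C:6]1=O`: which bonds change in it, and how high is its barrier?

The bonds to be made are C5-C3 and C6-O9, the bond to be broken is C5-C6, and C3-O9 drops to a single bond. Sorted by what happens to the bonds, this step stands with steps that start from two molecules, from a public data set, recomputed at one level, in which likewise a carbon-carbon bond forms, a carbon-oxygen bond forms, a carbon-carbon bond breaks and a carbon-oxygen double bond becomes a single bond. Membership goes by the changing bonds and by which of them share an atom, not by what else the molecules bear; the largest member has 10 non-hydrogen atoms.

Let us take the two molecules in turn. The first is a cyclobutanone, a four-membered ring of C6, C5, a methylene carbon and another ring carbon that bears a methyl group. C6 is the ketone carbon: it is double-bonded to its oxygen and joined to C5 and to that methyl-bearing ring carbon. C5 carries a hydrogen and a methyl group, and its ring neighbours are C6 and the methylene carbon. The second molecule is carbon dioxide, with C3 in the middle, double-bonded to O9 and to a second oxygen. Neither molecule carries a formal charge as drawn.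

The bond that breaks, C5-C6, is a ring bond of the cyclobutanone. C5-C3 joins the methyl-bearing carbon C5 to the central carbon of carbon dioxide, and C6-O9 joins the ketone carbon to an oxygen of carbon dioxide. At the saddle point, C5, C3, O9 and C6 form a ring of four atoms.

New in the product is a six-membered ring, a cyclic anhydride, in which O9 bridges two carbonyl carbons, C3 and C6. C3 now bears C5, O9 and a carbonyl oxygen, C6 bears O9 in place of C5, and C5 bears C3.

Measured from the separated molecules, the two barriers share one level, B3LYP-D3(BJ)/def2-SVP, which also gave geometries and harmonic frequencies; each gas counts as ideal, 1 atm, 298.15 K; in this class two molecules meet at the saddle point. From electronic to Gibbs free energy a barrier adds three changes: zero-point energy, thermal enthalpy, and entropy times minus the temperature. This step's barrier is 56.6 kcal/mol in electronic energy and 67.5 kcal/mol in free energy: a correction of +10.9 kcal/mol. By itself the entropy term is +11.2 kcal/mol: two molecules that moved freely are one unit at the saddle point, and that motion is now vibration. In the 72 steps counted for this class the median correction is +13.2 kcal/mol, four in five from +11.1 kcal/mol to +15.2 kcal/mol; this step's correction lies under that range. For a further step of the class: its electronic barrier plus 13.2 kcal/mol, margin 2.1 kcal/mol: enough in at least four of five counted steps. On this step the rule predicts 69.8 kcal/mol, the calculation finds 67.5 kcal/mol, 2.3 kcal/mol away, outside the margin.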